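What stands on the reacting atoms? In `C[C@@:9]1(CC#N)[CH2:3][O:1][C:7]1=O`, C9 carries a methyl group and a cyanomethyl group, and its other two bonds go to C3 and C7, which leaves it with no hydrogen. C3 is a methylene carbon with two hydrogens, bonded to C9 and O1. C7 carries the carbonyl oxygen and is bonded to O1 and C9. The reaction as drawn is `C[C@@:9]1(CC#N)[CH2:3][O:1][C:7]1=O>>C[C:9](CC#N)=[C:7]=O.[CH2:3]=[O:1]`.

The step drawn here, read from left to right, is a [2+2] cycloreversion of a beta-lactone to a ketene and a carbonyl compound.

What is the reactant? It is a single molecule with a four-membered ring, closed in the order C9, C3, O1, C7 and back to C9. The ring holds three carbons and one oxygen. C9 is a stereocentre, drawn with a defined configuration.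

Which bonds change? Two bonds of the ring break: C9-C3 and O1-C7. The two remaining ring bonds stay in place and each gains a second bond: C9-C7 rises to a double bond, and C3-O1 rises to a double bond.

What stays untouched? The cyano group stands one methylene away from C9, and no bond of the cyanomethyl group or the methyl group is among those that change. The carbonyl oxygen stays on C7.

What is new in the products? The ring is gone, and two separate molecules stand in its place. In the ketene `C[C:9](=[C:7]=O)CC#N`, C9 bears its methyl and cyanomethyl groups and a new double bond to C7, and the stereocentre is gone. In formaldehyde `[CH2:3]=[O:1]`, C3 bears its two hydrogens and a double bond to O1.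

B3LYP-D3(BJ)/def2-SVP, gas phase, for energies, geometries and harmonic frequencies alike; in this class one molecule passes through the saddle point, and both barriers count from the reactant at its lowest located minimum. Added here is the change in zero-point energy, the energy that a molecule's vibrations keep even at absolute zero. The barrier goes from 61.0 kcal/mol in electronic energy to 57.6 kcal/mol with zero-point energy: by -3.4 kcal/mol. Four in five of 166 counted reactions of the class show a correction from -3.5 kcal/mol to -2.6 kcal/mol, median -3.0 kcal/mol. For a further reaction of the class: its electronic barrier less 3.0 kcal/mol, margin 0.5 kcal/mol: enough in at least four of five counted reactions. For this reaction the median correction gives 58.0 kcal/mol, the computed barrier 57.6 kcal/mol: a gap of 0.4 kcal/mol, inside the margin.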